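Read from the structures alone, the case is `CC(=O)[N-:7]/[N+:5](C)=[N:8]/C.CO[C:4](C)=[CH2:6]>>CO[C@@:4]1(C)[N:8](C)[N:5](C)[N:7](C(C)=O)[CH2:6]1`. One partner, `C/[N:8]=[N+:5](\C)[N-:7]C(C)=O`, is a chain of three nitrogens. N7 at one end carries an acetyl group and is drawn with a formal negative charge; N5 in the middle carries a methyl group and is drawn with a formal positive charge; N8 at the other end carries a methyl group and is joined to N5 by a double bond. The other partner, `[CH2:6]=[C:4](C)OC`, is an alkene with two different ends: C4 carries a methoxy group and a methyl group, and C6 is a methylene end. Each end of the nitrogen chain can meet either alkene carbon, so two pairings are conceivable from the atoms alone. The reaction as drawn takes one of them: N8, the end with the methyl group, joins C4, and N7, the end with the acetyl group, joins C6. Thus N8-C4 and N7-C6 form in the same step. N8-N5 drops to a single bond, and C4-C6 drops to a single bond. The formal charges of the chain are gone in `CO[C@:4]1(C)[CH2:6][N:7](C(C)=O)[N:5](C)[N:8]1C`, which is drawn with neutral nitrogens throughout. That product carries a five-membered ring of three nitrogens in a row and two carbons. Going round from C4, the ring runs through N8 and N5, each with its methyl group, then N7 with the acetyl group, then C6 and back to C4, which keeps its methoxy and methyl groups and is drawn as a stereocentre. How high is the barrier to this step? Energies are electronic, at B3LYP-D3(BJ)/def2-SVP; the barrier is counted from the complex of the two partners; each number in a solvent rests on single points at the gas-phase geometries and is set against the gas phase; 0.5 kcal/mol or less counts as about the same. The calculation gives the exo transition state a barrier of 22.0 kcal/mol in the gas phase. Endo and exo go by the alkene's methyl group here, and not by its ether group. With the conductor-like model, acetonitrile raises the barrier by 0.6 kcal/mol; toluene raises it by 0.4 kcal/mol: the second counts as about the same as in the gas phase. With SMD, acetonitrile raises the barrier by 0.5 kcal/mol; toluene lowers it by 0.3 kcal/mol: both count as about the same as in the gas phase. Between the conductor-like model and SMD the barrier differs most for toluene: by 0.7 kcal/mol, SMD's being the lower. The charges are IAO charges. The labelled atoms are, as drawn, N5, N7 and N8 of the nitrogen chain and C4 and C6 of the alkene, and the bonds that change at them are N8-C4 and N7-C6, which form, and N8-N5 and C4-C6, each of which drops to a single bond. The labelled atoms bear 0.41 e less charge, whatever its sign, at the transition state than at the reactant end of the path. Take 100 steps computed alike whose labelled atoms bear over 0.10 e less charge, signs aside, at the transition state: acetonitrile in the conductor-like model lowers the barrier in 31 of them, leaves it about the same in 35 and raises it in 34; this step is among the 34 with the higher barrier; in SMD acetonitrile leaves this step's barrier about the same.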